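The forecaster could see the structures and the two bonds that change, along with the level, the medium and the question asked; it could see no number of the calculation. The step as drawn is `Cc1cccc[n:5]1.C[CH2:1][Br:7]>>Cc1cccc[n+:5]1[CH2:1]C.[Br-:7]`. As drawn, from left to right, this step is a Menshutkin-type alkylation of an azine at nitrogen by an alkyl halide. Partner A is `Cc1cccc[n:5]1`, which bears N5, and partner B is `C[CH2:1][Br:7]`, which bears C1 and Br7.

What do the drawn structures offer? N5 is the ring nitrogen of partner A, and a methyl group stands on the ring carbon next to it. In partner B, C1 carries Br7 and a methyl group. N5-C1 forms and C1-Br7 breaks.

What would somebody make of this with no computer at hand? The forecaster reasoned that the methyl group beside N5 and the methyl group on C1 would push the barrier upward. It expected C1-Br7 to be noticeably stretched at the transition state. It also expected N5-C1 to be still long there, well above its final length. The forecaster concluded that these two lengths would describe a central transition state.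

How many stages does the calculation find? The path has a single stage.

How long is the breaking bond at the saddle point? The calculation has C1-Br7 at 2.00 Å at the reactant end of the path, and the optimised saddle point has C1-Br7 at 2.49 Å at the transition state. The forecast of 2.45 Å for C1-Br7 is 0.04 Å shorter than the calculated value and counts as a hit.

And the forming bond? The same optimised structure has N5-C1 at 2.25 Å. The forecast of 2.10 Å for N5-C1 is 0.15 Å shorter than the calculated value and counts as a hit. The path then arrives at N5-C1 at 1.49 Å at the product end of the path. The saddle point also carries an angle N5-C1-Br7 of 162° at the transition state.

How far have the two bonds come? The bond orders are of Wiberg's kind, in the IAO basis and the charges are IAO charges, at B3LYP-D3(BJ)/ma-def2-SVP (with p functions on hydrogen). The saddle point has a bond order of 0.29 for N5-C1 at the transition state and a bond order of 0.49 for C1-Br7. N5-C1 has made 30% of its change in bond order, and C1-Br7 has made 49% of its change in bond order. On average the two forming and breaking bonds stand at 39% of their change in bond order. The same structure has a synchronicity of 0.76 at the transition state. As to the place of the saddle point on the path, the blind forecast that the transition state would be central does not hold: the saddle point is early.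

Where does the charge go? N5 carries a charge of -0.34 e on N5 at the reactant end of the path and a charge of -0.22 e on N5 at the transition state. C1 carries a charge of -0.23 e on C1 at the reactant end of the path and a charge of -0.06 e on C1 at the transition state. Br7 carries a charge of -0.15 e on Br7 at the reactant end of the path and a charge of -0.62 e on Br7 at the transition state. Partner A has given up 0.23 e of charge at the transition state, and partner B has taken up 0.23 e of charge at the transition state.

Where do the orbitals of the separate partners lie? The computed values include the HOMO of partner A at -7.2 eV at B3LYP-D3(BJ)/ma-def2-SVP (with p functions on hydrogen) and the LUMO of partner B at -0.6 eV at B3LYP-D3(BJ)/ma-def2-SVP (with p functions on hydrogen). The gap from the HOMO of partner A to the LUMO of partner B at B3LYP-D3(BJ)/ma-def2-SVP (with p functions on hydrogen), 6.6 eV, and the gap from the HOMO of partner B to the LUMO of partner A at B3LYP-D3(BJ)/ma-def2-SVP (with p functions on hydrogen), 6.6 eV, are about the same.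

What remains is the energy of the step. Barriers are counted from the complex of the two partners; unless something else is named they are given in free energy (harmonic, 1 M), in a conductor-like polarizable continuum model of acetonitrile, at ωB97M-V/def2-TZVP//B3LYP-D3(BJ)/ma-def2-SVP (with p functions on hydrogen); the geometries were optimised in that medium too. Between its two ends the step comes out with a reaction energy of -16.7 kcal/mol in free energy (harmonic, 1 M) between the minima at the two ends of the path at ωB97M-V/def2-TZVP//B3LYP-D3(BJ)/ma-def2-SVP (with p functions on hydrogen) in a conductor-like polarizable continuum model of acetonitrile. The effect of the medium on the climb can be read from one comparison. Going from the gas phase to a conductor-like polarizable continuum model of acetonitrile at B3LYP-D3(BJ)/ma-def2-SVP (with p functions on hydrogen), both on the geometries optimised in a conductor-like polarizable continuum model of acetonitrile, in electronic energy, lowers the barrier, counted from the complex of the two partners, by 8.5 kcal/mol.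

The last question is the height of the barrier itself. On the geometries optimised at B3LYP-D3(BJ)/ma-def2-SVP (with p functions on hydrogen), the saddle point's and those of the minima on both sides, the barrier in free energy (harmonic, 1 M) above the complex of the two partners in a conductor-like polarizable continuum model of acetonitrile comes to 17.0 kcal/mol at B3LYP-D3(BJ)/ma-def2-SVP (with p functions on hydrogen), 17.5 kcal/mol at B3LYP-D3(BJ)/def2-TZVP, 21.7 kcal/mol at M06-2X/def2-TZVP, 20.3 kcal/mol at PBE0-D3(BJ)/def2-TZVP and 21.8 kcal/mol at ωB97M-V/def2-TZVP. The blind forecast of 24.0 kcal/mol for the barrier in free energy (harmonic, 1 M) above the complex of the two partners at ωB97M-V/def2-TZVP//B3LYP-D3(BJ)/ma-def2-SVP (with p functions on hydrogen) in a conductor-like polarizable continuum model of acetonitrile lies 2.2 kcal/mol over the calculated value.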